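Notes for later, starting at the drawing: in `C[CH:2]([N:4](N)N)[CH2:3][OH:9]>>C[CH:2]([OH:9])[CH2:3][N:4](N)N` a hydroxyl group sits on the methylene carbon C3, and the neighbouring carbon C2 carries N4, which bears two amino groups. The steps of one class all share one pattern of changing bonds between the same elements; in this step a carbon-nitrogen bond forms, a carbon-oxygen bond forms, a carbon-nitrogen bond breaks and a carbon-oxygen bond breaks; the members are steps that start from one molecule, taken from two public data sets and computed anew. For the class it counts which bonds change and which of them share an atom, nothing else in the molecule; no member has more than 9 non-hydrogen atoms.

The reactant `C[CH:2]([CH2:3][OH:9])[N:4](N)N` is a three-carbon chain with a primary alcohol at one end. C2 is the middle carbon: it bears a methyl group, one hydrogen, N4 and C3. C3 bears two hydrogens and O9, and O9 bears one hydrogen. N4 has three single bonds, to C2 and to the two amino nitrogens, which carry two hydrogens each, and no atom in the molecule has a formal charge. Four bonds change, all among C2, C3, N4 and O9: C2-N4 breaks and C3-O9 breaks, while C3-N4 forms and C2-O9 forms. At the saddle point these reacting atoms form a ring of four atoms. The product `C[CH:2]([OH:9])[CH2:3][N:4](N)N` is a secondary alcohol: O9 with its hydrogen is now on C2, next to the methyl group, and N4 with its amino groups is now on the methylene carbon C3.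

One level throughout, B3LYP-D3(BJ)/def2-SVP, geometries and harmonic frequencies included; 298.15 K, an ideal gas at 1 atm; in this class one molecule passes through the saddle point; each barrier is taken from the minimum at the reactant end of the path. To the electronic barrier are added the changes in zero-point energy and thermal enthalpy and the entropy term, which is minus the temperature times the change in entropy. For this step the calculation gives 90.4 kcal/mol in electronic energy and 86.2 kcal/mol in free energy: its correction is -4.2 kcal/mol. -0.6 kcal/mol is the entropy term by itself: translation and nearly all rotation of the single molecule carry through to the saddle point unchanged. -4.1 kcal/mol is the median correction over 104 of the class's steps, and -5.5 kcal/mol to -2.4 kcal/mol holds four in five of them; the step told here lies inside that range. To estimate a further step of this class, take 4.1 kcal/mol off its electronic barrier and expect to be within 1.7 kcal/mol, as for at least four in five counted steps. Here: 86.3 kcal/mol with the median correction, 86.2 kcal/mol by the calculation: 0.1 kcal/mol apart, inside the margin.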